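We begin with what the forecaster could see: the structures, the bonds that change, the level, the medium and what was asked. It could see no number from the calculation. Let us put the step on the board: `N#C[C@:11]12[CH:10]=[CH:2][C@H:8]([CH2:9][CH2:7]1)[C:5](C#N)=[CH:3]2>>N#C[c:11]1[cH:10][cH:2][cH:8][c:5](C#N)[cH:3]1.[CH2:9]=[CH2:7]`.

As drawn, from left to right, this step is a retro-Diels-Alder loss of an alkene from a bicyclooctadiene to an arene.

Let us read the drawing slowly. C11 is a bridgehead and carries a cyano group. C8 is the other bridgehead and carries a hydrogen, and its neighbour C5 carries the second cyano group. C9 and C7 form the saturated two-carbon bridge between the bridgeheads. C11-C7 and C8-C9 break, C9-C7 rises to a double bond, and the ring of C11, C10, C2, C8, C5 and C3 ends as a benzene ring.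

Now we follow the forecaster from these structures. The forecaster reasoned that a benzene ring bearing two cyano groups would give a very large driving force. It concluded that the transition state should come early. The forecaster argued that the cyano group on C11 should stabilise radical or carbanionic character developing at that carbon. The forecaster reasoned that C8 would get help only through its neighbour C5. C11-C7 should therefore be noticeably longer than C8-C9 at the transition state, with both bonds stretched and neither one broken. The forecaster expected the two cyano groups to lower the barrier by stabilising the partly broken bonds and by strengthening the driving force.

With that on the board, we turn to the calculation and fix our terms. What follows is electronic energy with zero-point energy at ωB97M-V/def2-TZVP on geometries from B3LYP-D3(BJ)/def2-SVP in the gas phase, with each barrier counted from the reactant at its lowest located minimum, wherever nothing else is named.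

How high is the climb from `N#CC1=C[C@@]2(C#N)C=C[C@@H]1CC2`? The calculation gives a barrier that comes to 31.8 kcal/mol in electronic energy with zero-point energy above the reactant at its lowest located minimum at ωB97M-V/def2-TZVP//B3LYP-D3(BJ)/def2-SVP in the gas phase. The blind forecast of 33.0 kcal/mol for the barrier in electronic energy with zero-point energy above the reactant at its lowest located minimum at ωB97M-V/def2-TZVP//B3LYP-D3(BJ)/def2-SVP in the gas phase turned out 1.2 kcal/mol too high, which counts as a hit.

Next we go to the saddle point itself, which has a single imaginary frequency of 567i cm-1. The path runs in one stage.

We take the bridgehead carrying the cyano group, where the computed structure has C11-C7 at 1.59 Å at the reactant end of the path. The optimised saddle point shows C11-C7 at 2.21 Å at the transition state. The forecast of 2.35 Å for C11-C7 turned out 0.14 Å too long, which counts as a hit.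

Now we cross to the other bridgehead, which starts with C8-C9 at 1.57 Å at the reactant end of the path. The saddle point has C8-C9 at 2.01 Å at the transition state. As for this second bond, the forecast of 2.15 Å for C8-C9 turned out 0.14 Å too long, which counts as a hit.

Now the bonding, and the terms for it. Charges are IAO charges and bond orders are Wiberg bond orders in the IAO basis, at B3LYP-D3(BJ)/def2-SVP.

How far have the two breaking bonds come? The saddle point has C11-C7 with a bond order of 0.40 at the transition state and C8-C9 with a bond order of 0.52. The bridge carbons show C9-C7 with a bond order of 1.42. Around the ring we find C10-C2 with a bond order of 1.69 and C5-C3 with a bond order of 1.58. C11-C7 stands at 57% of its change in bond order, and C8-C9 stands at 46% of its change in bond order. The two breaking bonds have made 51% of their change in bond order on average, with a synchronicity of 0.89 at the transition state.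

On the place of the saddle point along the path, the blind forecast that the transition state would be early does not hold: the saddle point is central.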